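On the board we have `CC(=O)/[CH:2]=[N+:8](/C)[O-:5].CCC[CH:6]=[CH2:1]>>CCC[C@H:6]1[O:5][N:8](C)[C@@H:2](C(C)=O)[CH2:1]1`, and the bonds to make are C2-C1 and O5-C6. C2 carries the carbonyl group, N8 a methyl group, and C6 the propyl group, while C1 is the methylene end of the alkene. Reading the two sides, C2-N8 drops to a single bond and C1-C6 drops to a single bond. The formal charges on N8 and O5 are gone in the product, which holds a five-membered ring of C1, C2, N8, O5 and C6. The step drawn here, read from left to right, is a 1,3-dipolar cycloaddition of a nitrone to an alkene. The saddle point we take up is the exo one, s-trans at the carbonyl group on C2.

How high is its barrier? Which kind of energy do we quote, and from which zero do we count? We have one saddle point and several numbers to write beside it, so let us go through them slowly.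

For a start we agree that what follows is electronic energy at ωB97M-V/def2-TZVP on geometries from B3LYP-D3(BJ)/def2-SVP in the gas phase, with each barrier counted from the separated molecules, wherever nothing else is named. On that footing the calculation finds an 11.8 kcal/mol barrier at ωB97M-V/def2-TZVP//B3LYP-D3(BJ)/def2-SVP in the gas phase, in electronic energy, above the separated molecules.

Now we walk through the kinds of energy, one at a time. Bringing in the zero-point energy, we write a 13.1 kcal/mol barrier at ωB97M-V/def2-TZVP//B3LYP-D3(BJ)/def2-SVP in the gas phase, in electronic energy with zero-point energy, above the separated molecules. The enthalpy of activation is the heat that must go in, at constant pressure, to bring the reactants to the transition state. For our step the board then shows a 12.5 kcal/mol barrier at ωB97M-V/def2-TZVP//B3LYP-D3(BJ)/def2-SVP in the gas phase, in enthalpy, above the separated molecules.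

Free energy is the next column. Its harmonic form gives a 26.1 kcal/mol barrier at ωB97M-V/def2-TZVP//B3LYP-D3(BJ)/def2-SVP in the gas phase, in free energy (harmonic, 1 atm), above the separated molecules. A different treatment of the low modes brings us to a 26.7 kcal/mol barrier at ωB97M-V/def2-TZVP//B3LYP-D3(BJ)/def2-SVP in the gas phase, in free energy (low modes after Grimme, 1 atm), above the separated molecules. One thing is left to change, the standard state. Back in the harmonic treatment we arrive at a 24.2 kcal/mol barrier at ωB97M-V/def2-TZVP//B3LYP-D3(BJ)/def2-SVP in the gas phase, in free energy (harmonic, 1 M), above the separated molecules. The other treatment of the low modes on that standard state gives a 24.9 kcal/mol barrier at ωB97M-V/def2-TZVP//B3LYP-D3(BJ)/def2-SVP in the gas phase, in free energy (low modes after Grimme, 1 M), above the separated molecules.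

From where do we count? Everything so far starts at the separated molecules. The two partners can also form a complex, and that minimum stands at the reactant end of the path. The same saddle point, counted from that complex, carries a 16.4 kcal/mol barrier at ωB97M-V/def2-TZVP//B3LYP-D3(BJ)/def2-SVP in the gas phase, in electronic energy, above the complex of the two partners. On the free-energy side we write a 20.9 kcal/mol barrier at ωB97M-V/def2-TZVP//B3LYP-D3(BJ)/def2-SVP in the gas phase, in free energy (harmonic, 1 M), above the complex of the two partners.

How far apart do the two zeros lie? Counted from the complex of the two partners the barrier in electronic energy at B3LYP-D3(BJ)/def2-SVP in the gas phase is 6.0 kcal/mol higher than counted from the separated molecules. One caution: in a basis of this size each partner borrows the other's basis functions once the two are close, which lowers the complex and the transition state by a few kcal/mol against the separated molecules (basis-set superposition).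

And where does the step lead? The path shows a reaction energy of -23.5 kcal/mol at B3LYP-D3(BJ)/def2-SVP in the gas phase, in electronic energy, between the minima at the two ends of the path. It also shows a reaction energy of -30.6 kcal/mol at ωB97M-V/def2-TZVP//B3LYP-D3(BJ)/def2-SVP in the gas phase, in electronic energy, between the minima at the two ends of the path.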